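Two furans are drawn here, each a ring of five atoms. The bromo member `Br[c:2]1[cH:4][cH:9]o[cH:7]1` carries bromine on C2, and the methoxy member `CO[c:2]1[cH:4][cH:9]o[cH:7]1` carries a methoxy group on the same atom. Both meet the partner `C/[CH:5]=[CH:3]/[N+](=O)[O-]`, in which C3 bears the nitro group and C5 the methyl group.

Where does the varied group stand relative to the reacting atoms? The new bonds are C9-C3 and C7-C5. C2 takes neither of them, but it is joined directly to C7, and C4 links it to C9. C4-C2 rises to a double bond, and C2-C7, C4-C9 and C3-C5 drop to single bonds. The group therefore sits next to an atom that gains a bond, and on an atom whose own ring bonds change.

This leaves three open questions. What happens to the barrier when one group replaces the other? Which forming bond has come further in each member? What charge do the reacting carbons carry?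

Take the barrier. Unless something else is named, an energy here is an electronic energy at ωB97M-V/def2-TZVP on geometries from B3LYP-D3(BJ)/def2-SVP in the gas phase, and a barrier is counted from the separated molecules. In the calculation, from the methoxy member to the bromo member the barrier in electronic energy above the separated molecules at ωB97M-V/def2-TZVP//B3LYP-D3(BJ)/def2-SVP in the gas phase goes up by 6.5 kcal/mol, from 10.4 kcal/mol to 16.9 kcal/mol.

Now the transition states. In each member the reacting atoms form a ring of six atoms, in the endo arrangement. Bond orders are Wiberg bond orders in the IAO basis and charges are IAO charges, at B3LYP-D3(BJ)/def2-SVP.

The bond beside the varied group is C7-C5, and its partner is C9-C3. Which of the two has come further? C7-C5 is further along than C9-C3 at the transition state of the bromo member, and C7-C5 is further along than C9-C3 at the transition state of the methoxy member.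

How evenly do the two bonds change? The synchronicity at the transition state of the methoxy member, 0.45, is smaller than that at the transition state of the bromo member, 0.73.

How far have they come on average? The mean share of their change in bond order that the two forming bonds have made at the transition state of the methoxy member, 37%, is smaller than that at the transition state of the bromo member, 44%.

Where does each transition state stand on the path? The transition state of the bromo member is central, and the transition state of the methoxy member is early.

Where does the step end? The reaction energy in electronic energy between the separate, relaxed molecules of the two sides at ωB97M-V/def2-TZVP//B3LYP-D3(BJ)/def2-SVP in the gas phase for the methoxy member, -21.4 kcal/mol, is lower than that for the bromo member, -16.9 kcal/mol.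

A second pair of barriers remains. The barrier in electronic energy above the separated molecules at B3LYP-D3(BJ)/def2-SVP in the gas phase for the bromo member, 12.9 kcal/mol, is higher than that for the methoxy member, 4.9 kcal/mol.

Last come the charges on the four carbons that take new bonds. At the end of the ring away from the group, the charge on C9 at the transition state of the methoxy member, 0.09 e, and that at the transition state of the bromo member, 0.08 e, are about the same. The atom beside the group carries a charge of 0.05 e on C7 at the transition state of the bromo member and a charge of 0.03 e on C7 at the transition state of the methoxy member. At the methyl end of the partner, the charge on C5 at the transition state of the methoxy member, -0.08 e, is more positive than that at the transition state of the bromo member, -0.11 e. At the nitro end, the charge on C3 at the transition state of the bromo member, -0.16 e, is more positive than that at the transition state of the methoxy member, -0.20 e.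

Does the barrier go along with the charge on C3 at the transition state?

In this pair the lower barrier in electronic energy above the separated molecules at ωB97M-V/def2-TZVP//B3LYP-D3(BJ)/def2-SVP in the gas phase goes with the more negative charge on C3 at the transition state.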